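The reactant `N/[N:6]=[C:7](\N)[C:2](=[O:4])[NH:1]O` carries a run of heteroatoms around a two-carbon core. The carbonyl carbon C2 bears the oxygen O4 and the nitrogen N1, and N1 in turn holds a hydroxyl group and one hydrogen. C2 is joined to C7, which bears an amino group and is doubly bonded to N6. N6 carries a further amino group. In the product `N[C:7](=[C:2]=[O:4])[N:6](N)[NH:1]O` the nitrogen N1, with its hydroxyl group, has moved. N1-C2 breaks and N1-N6 forms. As drawn, C7-N6 drops to a single bond and C2-C7 rises to a double bond, so that C7, C2 and O4 make up a cumulated unit. The four atoms N1, C2, C7 and N6 form the ring of the transition state, and O4 lies outside it.

From the structures alone, a forecaster expected a single passage over one saddle, with no intermediate on the way. The forecaster reasoned that the stabilisation linking N1 to the carbonyl group would be given up and that a weak nitrogen-nitrogen bond would replace a strong carbon-nitrogen bond. It reasoned that the two amino groups could only moderate the cost, so the barrier should be very high. The forecaster thought the product would lie above the reactant, so the transition state should come late. It pictured the bond from N1 to C2 as already stretched while the bond to N6 would still be closing, so that the breaking should run ahead of the forming.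

Two conventions are needed for following the path. On the energies, what follows is electronic energy at B3LYP-D3(BJ)/def2-SVP in the gas phase wherever nothing else is named, with each barrier counted from the minimum at the reactant end of the path. On the bonds, bond orders are Wiberg bond orders in the IAO basis.

The place to look on the reactant side is the distance between N1 and N6, set against the bond that still ties N1 to the carbonyl carbon: 25% into the stretch of the path in which the bonds change, the electronic energy at B3LYP-D3(BJ)/def2-SVP in the gas phase stands at 67.3 kcal/mol above the minimum at the reactant end of the path; N1-N6 is 2.06 Å long (bond order 0.26), N1-C2 is 1.45 Å long (0.99).

Where does the summit lie? In the calculation, the transition state comes at 48% of the stretch of the path in which the bonds change. On that position, the blind forecast that the transition state would be late does not hold: judged by how far the bond changes have come, the transition state is central. The top of the path corresponds to a barrier of 79.9 kcal/mol in electronic energy above the minimum at the reactant end of the path at B3LYP-D3(BJ)/def2-SVP in the gas phase. A single-point evaluation on the same geometries yields a barrier of 79.3 kcal/mol in electronic energy above the minimum at the reactant end of the path at ωB97M-V/def2-TZVP//B3LYP-D3(BJ)/def2-SVP in the gas phase. The blind forecast of 50.0 kcal/mol for the barrier in electronic energy above the minimum at the reactant end of the path at B3LYP-D3(BJ)/def2-SVP in the gas phase lies 29.9 kcal/mol under the calculated value.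

Beyond the summit the same two contacts of N1 remain the ones to watch, now on the product side: 75% into the stretch of the path in which the bonds change, the electronic energy at B3LYP-D3(BJ)/def2-SVP in the gas phase stands at 74.7 kcal/mol above the minimum at the reactant end of the path; N1-N6 is 1.45 Å long (bond order 0.95), N1-C2 is 1.87 Å long (0.40).

There remains the question of what the profile looks like as a whole and how the two bond changes are distributed over it. As to the profile, the blind forecast that the path would run in one stage holds: the path has a single stage. For each bond the calculation locates a midpoint of its change: N1-N6 is half changed at 41% of the stretch of the path in which the bonds change, and N1-C2 is half changed at 55% of that stretch. Concerning the sequence, the blind forecast that N1-C2 would change before N1-N6 along the path is one that the numbers lean against: they put N1-N6 ahead, though not by enough on every measure for a firm call.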